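Let us start with what sits on the board. On the left we draw `COC(=O)C[S:1]CC(=O)OC`: S1 carries two methylene groups, and each methylene group carries a methyl ester. Its partner is `C[C:3](=[O:9])[O:8][OH:6]`: O6 holds H6 and is bonded to O8, O8 sits on C3, and C3 bears a methyl group and the doubly bonded O9. Right of the arrow stand `COC(=O)C[S:1](CC(=O)OC)=[O:6]` and `C[C:3]([OH:9])=[O:8]`. On that side S1 carries O6, while C3 carries O8 through a double bond and O9 through a single bond, with the former H6 on O9. The ester groups and the methyl group on C3 are drawn alike on both sides of the arrow.

Two bonds form, S1-O6 and H6-O9. Two break, O6-H6 and O6-O8. C3-O9 drops to a single bond, and O8-C3 rises to a double bond. O6 changes partners, from O8 to S1, and H6 passes from O6 to O9.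

The step drawn here, read from left to right, is an oxidation of a sulfide or thiophene at sulfur by a peracid. The barrier is computed for the neutral sulfide and the neutral peracid in the gas phase, so it gives no rate, and this step alone does not show how a sulfide compares with its sulfoxide.

We walk the path from the reactant end, and we put our questions as we reach them. One convention goes on the board for all heights: unless something else is named, barriers are counted from the complex of the two partners and given in electronic energy, in the gas phase, at B3LYP-D3(BJ)/def2-SVP. For the bonds we note that charges are IAO charges and bond orders are Wiberg bond orders in the IAO basis.

We put a finger on S1-O6 and O6-O8 now: at 1% of the stretch of the path in which the bonds change, the electronic energy at B3LYP-D3(BJ)/def2-SVP in the gas phase is 7.8 kcal/mol above the complex of the two partners, with S1-O6 at 2.59 Å (bond order 0.07), H6-O9 at 1.82 Å (0.08), O6-H6 at 0.99 Å (0.76), O6-O8 at 1.46 Å (0.91).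

Three of the four changing bonds meet at O6. Where does the transition state lie? 42% of the stretch of the path in which the bonds change lies before the transition state. How high does it stand? The calculation finds a barrier of 14.4 kcal/mol above the complex of the two partners, in electronic energy at B3LYP-D3(BJ)/def2-SVP in the gas phase. Beside it stands a barrier of 22.9 kcal/mol above the complex of the two partners, in electronic energy at ωB97M-V/def2-TZVP//B3LYP-D3(BJ)/def2-SVP in the gas phase.

How far have the four bonds come there? The four forming and breaking bonds have made 27% of their change in bond order at the transition state, on average: by that measure (under 40% early, over 60% late) it is early; where it lies on the way, in per cent of the stretch, is another measure. And how do O6-O8 and S1-O6 stand against O6-H6 at that saddle point? At the transition state, O6-O8 is further along than O6-H6, and at the transition state, O6-H6 is less advanced than S1-O6.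

Do the bonds change together or one after the other? Along the path O6-H6 lags behind O6-O8, and along the path O6-H6 lags behind S1-O6. And the two bonds at H6? Along the path H6-O9 and O6-H6 change together. Along the path the bonds change in one stage.

Now we put a finger on O6-H6 and H6-O9: at 99% of the stretch of the path in which the bonds change, the electronic energy at B3LYP-D3(BJ)/def2-SVP in the gas phase is 17.8 kcal/mol below the complex of the two partners, with S1-O6 at 1.62 Å (bond order 1.07), H6-O9 at 1.04 Å (0.65), O6-H6 at 1.53 Å (0.20), O6-O8 at 2.34 Å (0.02). The point at 99% of that stretch is not the path's end: its energy stands 20.7 kcal/mol above the minimum at the product end of the path. The calculation gives a -38.5 kcal/mol reaction energy between the minima at the two ends of the path, in electronic energy at B3LYP-D3(BJ)/def2-SVP in the gas phase. A basis as small as def2-SVP describes oxidised sulfur poorly. B3LYP-D3(BJ)/def2-SVP puts this step's reaction energy too high: on the same geometries ωB97M-V/def2-TZVP gives -48.8 kcal/mol.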